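From `C[C:7]#[N+:1][O-:8].COC(=O)[C:9]#[C:5]C(F)(F)F>>COC(=O)[c:9]1[o:8][n:1][c:7](C)[c:5]1C(F)(F)F`, the bonds to be made are C7-C5 and O8-C9, and no bond has to be broken outright. The step drawn here, read from left to right, is a 1,3-dipolar cycloaddition of a nitrile oxide to an alkyne. The nitrile oxide `C[C:7]#[N+:1][O-:8]` is a chain of three heavy atoms, C7, N1 and O8, with a methyl group on C7. C7 is triply bonded to N1, which carries the formal positive charge, and N1 is singly bonded to O8, which carries the formal negative charge. The alkyne `COC(=O)[C:9]#[C:5]C(F)(F)F` has its triple bond between C9 and C5, and neither of these carbons bears hydrogen. C9 carries a methyl ester group, attached through the carbonyl carbon, and C5 carries a trifluoromethyl group. The two molecules are joined as drawn in one orientation: C7, the carbon end of the nitrile oxide, bonds to C5, the carbon with the trifluoromethyl group, and O8, the oxygen end, bonds to C9, the carbon with the ester group. At the saddle point the reacting atoms form a ring of five atoms. C7-N1 drops to a double bond, and C5-C9 drops to a double bond as well. The new C7-C5 and O8-C9 bonds close the five-membered isoxazole ring of `COC(=O)[c:9]1[o:8][n:1][c:7](C)[c:5]1C(F)(F)F`, which carries no formal charges, and each ring carbon keeps its substituent. Electronic energies in the gas phase, barriers from the separated molecules; both levels on geometries from B3LYP-D3(BJ)/def2-SVP. From B3LYP-D3(BJ)/def2-SVP to ωB97M-V/def2-TZVP this step's barrier goes from 4.1 kcal/mol to 8.7 kcal/mol: by +4.6 kcal/mol. The 107 steps of its class computed alike show +4.4 kcal/mol in the median for that change, eight of ten between +3.4 kcal/mol and +6.1 kcal/mol: this step lies inside that span. What to allow for on a next step of this class computed alike: 1.7 kcal/mol around the barrier at B3LYP-D3(BJ)/def2-SVP with the class's median added, as in eight of ten or more of these steps. On this step itself 4.1 kcal/mol with the median added gives 8.5 kcal/mol, 0.2 kcal/mol from the 8.7 kcal/mol at ωB97M-V/def2-TZVP: within that allowance.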